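`c1cc([C@@H:4]2[CH:8]=[CH:3][CH2:7][N:2]=[N:1]2)co1>>c1cc(/[CH:4]=[CH:8]\[CH:3]=[CH2:7])co1.[N:1]#[N:2]`

`CC(=O)[C@@H:4]1[CH:8]=[CH:3][CH2:7][N:2]=[N:1]1>>CC(=O)/[CH:4]=[CH:8]\[CH:3]=[CH2:7].[N:2]#[N:1]`

Taken from left to right as drawn, the one reaction is a retro-Diels-Alder loss of dinitrogen from a 3,6-dihydropyridazine to a diene and so is the other.

A single change separates the two structures: the group on C4 is a 3-furyl ring in the 3-furyl member and an acetyl group in the acetyl member. The left-hand side of each reaction is one molecule, a six-membered ring running C4, N1, N2, C7, C3, C8 and back to C4, with double bonds N2-N1 and C8-C3. The right-hand side is two molecules: dinitrogen, made of N1 and N2, and an open-chain diene with the carbon sequence C4, C8, C3, C7. Both members change the same bonds. C4-N1 and C7-N2 break. C4-C8 and C3-C7 rise to double bonds, C8-C3 drops to a single bond, and N2-N1 rises to a triple bond. The changed group is joined to C4 through a ring carbon of the furan in the 3-furyl member and through the carbonyl carbon in the acetyl member. On the left-hand side it therefore sits on an atom whose bonds change, the ring carbon that carries the bond to N1. On the right-hand side it sits on C4 as an end of the diene, at the double bond C4-C8 and cis to C3 across that bond.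

The same structures, optimised at B3LYP-D3(BJ)/def2-SVP, are used for both kinds of energy, and the harmonic frequencies come from that level; the reaction energies compared come from the single level B3LYP-D3(BJ)/def2-SVP, for the gas phase; lower means more negative or less positive, and a lower member is named only where the two differ by more than 1.0 kcal/mol; one definition serves both members: right-hand side less left-hand side, taken between the separate, relaxed molecules of the two sides; the conditions behind a free energy are an ideal gas at 1 atm for each molecule, and 298.15 K; both reactions split one molecule into two; the entropy gained with the new free motion enters only the free energy, with a minus sign. For the reaction energy in electronic energy the calculation returns -36.5 kcal/mol for the 3-furyl member and -35.2 kcal/mol for the acetyl member, so that the 3-furyl member lies 1.3 kcal/mol lower. The 3-furyl member's reaction energy in free energy amounts to -51.3 kcal/mol, the acetyl member's to -49.3 kcal/mol; the 3-furyl member's reaction energy is the lower of the two, by 2.0 kcal/mol. Run the acetyl member's reaction forwards and the 3-furyl member's backwards, on paper: the energy of that exchange is the acetyl member's reaction energy less the 3-furyl member's. The shifts from electronic energy to free energy are -14.8 kcal/mol (the 3-furyl member) and -14.1 kcal/mol (the acetyl member); the difference was +1.3 kcal/mol and becomes +2.0 kcal/mol: a change of 0.7 kcal/mol. From 253 reactions of this class 315 pairs were formed and counted: signs aside, the median is 14.8 kcal/mol for a reaction energy's shift and 0.4 kcal/mol for a difference's change, and 0.8 kcal/mol bounds the change in eight pairs out of ten; of 240 pairs with a lower member in electronic energy, that member is still the lower in free energy in 216, the other one in none, and the call is too close in 24; this pair was itself counted. In the case of one more pair from this class, carry the difference in electronic energy over unchanged; eight times out of ten the difference in free energy lies within 0.8 kcal/mol of that; of the 240 ranked pairs the ranking survives in 216; one reaction energy alone shifts by 14.8 kcal/mol in the median, at least double the 0.4 kcal/mol of a difference; agreement between the two settings is counted; the accuracy of the harmonic treatment is a separate matter. Held against that rule, this pair's difference changes by 0.7 kcal/mol, within the rule's 0.8 kcal/mol; and the 3-furyl member keeps the lower reaction energy from electronic energy to free energy.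

How often such an estimate holds was counted on some computed cases of the class; for further cases it may hold less often.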